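Take the two molecules as drawn, the azide `C[N:2]=[N+:9]=[N-:4]` and the alkyne `COC(C[C:8]#[CH:1])OC`. What sits on the atoms that will react? In the azide a methyl group stands on N2, N9 is the middle nitrogen, and N4 is the bare end of the chain. In the alkyne C1 carries only its hydrogen, and C8 carries a methylene group. That methylene leads on to a carbon with two methoxy groups, the acetal carbon. You therefore have two different ends on each molecule.

What can these two do? N2 and N4 can each close onto one carbon of the triple bond, with N9 staying between them, and a new ring of five atoms appears. Nothing in the drawing fixes which nitrogen goes to which carbon, and there you have your fork. One way is the substituted carbon at terminal nitrogen path: `C[N:2]=[N+:9]=[N-:4].COC(C[C:8]#[CH:1])OC>>COC(C[c:8]1[n:4][n:9][n:2](C)[cH:1]1)OC`. Here N2-C1 forms and N4-C8 forms, and you arrive at `COC(Cc1cn(C)nn1)OC`. The other way is the substituted carbon at substituted nitrogen path: `C[N:2]=[N+:9]=[N-:4].COC(C[C:8]#[CH:1])OC>>COC(C[c:8]1[n:2](C)[n:9][n:4][cH:1]1)OC`. Here N2-C8 forms and N4-C1 forms, and you arrive at `COC(Cc1cnnn1C)OC`. Each path forms its two bonds in the same step, and at each transition state the reacting atoms form a ring of five atoms.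

What would you expect from the structures alone? The forecaster reasoned that the acetal carbon lay two bonds from C8 and was saturated. It reasoned that the triple bond would then behave like that of a simple alkyl-substituted alkyne. The forecaster thought that the alkyl group on C8 would push electron density toward C1. It judged that C1 would then suit the more electrophilic end of the dipole, and it mistakenly assumed that this end was N2, whereas in an azide it is the terminal nitrogen, here N4. The forecaster argued that the rival pairing would bring the methyl group on N2 and the methylene on C8 close across the forming bond. It expected that the other pairing would set that methyl beside the bare hydrogen on C1. The forecaster expected that the substituted carbon at terminal nitrogen path would have the lower barrier.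

The level is ωB97M-V/def2-TZVP//B3LYP-D3(BJ)/def2-SVP in the gas phase, the energies are given in electronic energy and a barrier is counted from the separated molecules, unless something else is named. The blind forecast that the substituted carbon at terminal nitrogen path would have the lower barrier does not hold: the barrier in electronic energy above the separated molecules at ωB97M-V/def2-TZVP//B3LYP-D3(BJ)/def2-SVP in the gas phase on the substituted carbon at terminal nitrogen path, 19.8 kcal/mol, and that on the substituted carbon at substituted nitrogen path, 19.2 kcal/mol, are about the same.

Now follow each path to its saddle point. How far have the new bonds come there? For that question, bond orders are Wiberg bond orders in the IAO basis, at B3LYP-D3(BJ)/def2-SVP. Begin with the pairing of N2 and C1: N2-C1 has made 22% of its change in bond order at the transition state of the substituted carbon at terminal nitrogen path, and N4-C8 has made 21% of its change in bond order. Turn then to the pairing of N2 and C8: N2-C8 has made 20% of its change in bond order at the transition state of the substituted carbon at substituted nitrogen path, and N4-C1 has made 24% of its change in bond order.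

Back to the two barriers, which you can now set beside each other: the barrier in electronic energy above the separated molecules at ωB97M-V/def2-TZVP//B3LYP-D3(BJ)/def2-SVP in the gas phase of the substituted carbon at substituted nitrogen path and that of the substituted carbon at terminal nitrogen path lie 0.6 kcal/mol apart, which counts as about the same. The substituted carbon at substituted nitrogen path and the substituted carbon at terminal nitrogen path lie too close to name a winner.

What, then, tells the two saddle points apart? Take the mean progress of the forming bonds: the mean share of their change in bond order that the two forming bonds have made at the transition state of the substituted carbon at terminal nitrogen path, 22%, and that at the transition state of the substituted carbon at substituted nitrogen path, 22%, are about the same. Where on the path do they stand? The transition state is early in both paths. How evenly do the two forming bonds share the work? The synchronicity at the transition state of the substituted carbon at substituted nitrogen path, 0.91, is smaller than that at the transition state of the substituted carbon at terminal nitrogen path, 0.98. At the transition state of the substituted carbon at terminal nitrogen path, N2-C1 and N4-C8 are about equally far along.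

And the two products at the end of the paths? In the calculation, the reaction energy in electronic energy between the separate, relaxed molecules of the two sides at ωB97M-V/def2-TZVP//B3LYP-D3(BJ)/def2-SVP in the gas phase on the substituted carbon at terminal nitrogen path, -76.9 kcal/mol, and that on the substituted carbon at substituted nitrogen path, -77.2 kcal/mol, are about the same. One last look goes back to the two saddle points, this time with the energies of the geometry method: the barrier in electronic energy above the separated molecules at B3LYP-D3(BJ)/def2-SVP in the gas phase on the substituted carbon at substituted nitrogen path, 13.2 kcal/mol, is lower than that on the substituted carbon at terminal nitrogen path, 14.4 kcal/mol.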